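A: Look at the reactant, `N/[CH:5]=[C:9](\N)[C:8](=O)[CH2:7]O`. C5 bears an amino group and a hydrogen and is drawn with a double bond to C9. C9 bears the second amino group and the ketone carbon C8. On the other side of C8 sits C7, a methylene carbon with a hydroxyl group.

B: And the product?

A: `N[C@H:5]1[C:8](=O)[C@:9]1(N)[CH2:7]O`. C5, C8 and C9 make a three-membered ring that holds the ketone carbon, and C7 with its hydroxyl group now sits on C9.

B: Which bonds does that require?

A: C7-C9 forms, C8-C5 forms, and C7-C8 breaks. C9-C5 drops to a single bond. The reacting atoms C5, C9, C7 and C8 make a ring of four at the saddle point.

B: What would one guess from the drawings alone?

A: A forecaster who saw only the structures reasoned, mistakenly, that the amino group on C5 makes that carbon the nucleophilic end of an enamine; that group in fact lends nucleophilic character to the far carbon, C9. On that premise it expected C5 to reach for the electrophilic ketone carbon readily. The forecaster thought that the shift of the hydroxymethyl group would become favourable only once C9 had acquired positive character. It therefore expected the ring closure to be further along than the bond breaking at the saddle point. The closing distance should be fairly short, and the breaking bond was expected to be stretched somewhat further but still partly intact.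

B: Then the geometry. How long are the three bonds?

A: The calculation gives 2.28 Å for C7-C9 and 1.59 Å for C8-C5 and 1.96 Å for C7-C8 at the transition state. On the closing bond, the forecast of 2.05 Å for C8-C5 came out 0.46 Å too long. On the breaking bond, the forecast of 2.15 Å for C7-C8 came out 0.19 Å too long.

B: Distances are one measure. What do the bond orders say?

A: A word on definitions: the charges are IAO charges and the bond orders are of Wiberg's kind, in the IAO basis, at B3LYP-D3(BJ)/def2-SVP on the data set's geometries. By that measure C8-C5 stands at 82% of its change in bond order at the transition state, and C7-C8 stands at 57% of its change in bond order. On the comparison of these two bonds: the blind forecast that C8-C5 would be further along than C7-C8 at the transition state holds: C8-C5 is further along than C7-C8 at the transition state.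

B: And the bond that receives the migrating carbon?

A: There C7-C9 stands at 26% of its change in bond order at the transition state. The calculation finds that C7-C8 is further along than C7-C9 at the transition state.

B: What has become of the former double bond?

A: The calculation gives a C9-C5 bond order of 0.98 at the transition state.

B: Where does the saddle point stand overall between the two sides?

A: In the calculation on average the three forming and breaking bonds stand at 55% of their change in bond order, and this is a central transition state.

B: Does any of the four carbons carry notable charge there?

A: The calculation shows C8 with a charge of 0.26 e at the transition state and C9 with a charge of 0.07 e.

B: Now the energy. What did the forecaster argue?

A: The forecaster reasoned that the reactant is stabilised by push-pull conjugation between the amino groups and the ketone, though probably only the amino group on C5 takes part. It thought that the product has lost this conjugation and would be destabilised by the small ring at the ketone carbon. From that it expected a high barrier.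

B: Conventions before numbers, please.

A: For what follows, the level is B3LYP-D3/TZVP in the gas phase and the energies are given in electronic energy, unless something else is named; a barrier is counted from the reactant as the data set optimised it on its own. The energies are the RGD1 data set's own, at B3LYP-D3/TZVP; the set assigned the saddle point to this reaction with a trained classifier and reports no path followed from it at a DFT level; bond orders and charges are ours, at B3LYP-D3(BJ)/def2-SVP on the data set's geometries. The calculation gives an 86.5 kcal/mol barrier in electronic energy at B3LYP-D3/TZVP in the gas phase (above the reactant as the data set optimised it on its own). On the height, the blind forecast of 58.0 kcal/mol for the barrier in electronic energy at B3LYP-D3/TZVP in the gas phase (above the reactant as the data set optimised it on its own) came out 28.5 kcal/mol too low.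

B: How do the two sides compare?

A: The calculation gives a reaction energy of 38.0 kcal/mol in electronic energy at B3LYP-D3/TZVP in the gas phase (between the molecules of the two sides, each as the data set optimised it on its own).

B: And the way back?

A: For the back reaction the calculation gives a reverse barrier of 48.5 kcal/mol in electronic energy at B3LYP-D3/TZVP in the gas phase (above the product as the data set optimised it on its own).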